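`[N-:7]=[N+:6]=[O:5].C[C:9](C1OCCO1)=[CH2:4]`

Notes to self on this one. C9, one alkene carbon, carries a methyl group and a dioxolane ring, a ring of five atoms with two oxygens, attached through the carbon that lies between those oxygens; C4, the other alkene carbon, is a bare methylene end. The drawing: `[N-:7]=[N+:6]=[O:5].C[C:9](C1OCCO1)=[CH2:4]>>C[C@:9]1(C2OCCO2)[N:7]=[N:6][O:5][CH2:4]1`. The partner is nitrous oxide, three atoms in a row: N7 at one end with a formal negative charge, N6 in the middle with a formal positive charge, O5 at the other end. The alkene adds across the two ends of that row. O5-C4 forms at the methylene end and N7-C9 forms at the substituted end, in the same step, and no bond is lost outright. C4-C9 drops to a single bond, and O5-N6 drops to a single bond. Both formal charges are gone in the product, which has a new ring of five atoms, C9, N7, N6, O5 and C4, with a nitrogen-nitrogen double bond in it. C4 now bears O5 and two hydrogens, and C9 bears N7, four different groups in all.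

Of this reaction's class 33 reactions are computed by us and summarised on a card (the numbers of one class's reactions, counted together); each is, as drawn, a 1,3-dipolar cycloaddition of nitrous oxide to an alkene; these reactions all pair nitrous oxide with N-allylmaleimide, or a monosubstituted or 1,1-disubstituted alkene; of each the card counts the path that bonds the substituted carbon of the alkene to the nitrogen end of the dipole. At ωB97M-V/def2-TZVP//B3LYP-D3(BJ)/def2-SVP in the gas phase, all energies are electronic; a barrier counts from the separated molecules. The card's median barrier is 28.8 kcal/mol, and eight of ten of its barriers lie between 27.2 kcal/mol and 31.8 kcal/mol. For a member left out, the estimate by the others' median lies 1.6 kcal/mol from its calculated barrier on the mean; it comes within two kcal/mol for 73% of the members. The card's estimate for this reaction, made without it, comes to 28.8 kcal/mol. 28.8 kcal/mol is the barrier from this reaction's own calculation. Held against the range that eight in ten of the card's barriers fill, this barrier lies inside it. The estimate came out exactly right, to the tenth; the card's mean error is 1.6 kcal/mol. At the saddle point, eight of ten of the card's reactions show O5-C4 at 1.97 Å to 2.07 Å; estimate 2.01 Å, calculation 2.07 Å; eight of ten of the card's reactions show N7-C9 at 2.02 Å to 2.07 Å; estimate 2.05 Å, calculation 2.05 Å.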